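What happens to the atoms in this step, and how much does its barrier depend on the kind of calculation behind it?

Begin with the groups that sit on the reacting atoms in the reaction as drawn: `C[C:9](=O)[NH:5][C@H:6](C)O>>[H]/[N:5]=[C:6](\C)O.C[CH:9]=O`. The steps of its class are taken from two public data sets and computed anew: those in which the same pattern of bonds between the same elements forms, breaks and changes in order.

The reactant `C[C:9](=O)[NH:5][C@H:6](C)O` is one neutral molecule, a secondary amide with no ring as drawn. C9 is the carbonyl carbon of an acetyl group: it carries a methyl group and a doubly bonded oxygen, and its remaining bond goes to N5. N5 bears one hydrogen and links C9 to C6. C6 is a stereocentre with four different partners: N5, a methyl group, a hydroxyl group and the hydrogen H6. So one nitrogen joins two carbons, and each of those carbons has a methyl group of its own.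

Now the changes. H6 passes from one carbon to the other: C6-H6 breaks and C9-H6 forms, and C9 now bears the former H6 as the aldehyde hydrogen of acetaldehyde, `C[CH:9]=O`. N5-C9 breaks, which parts the reactant into two molecules. C6-N5 rises to a double bond, and this gives `[H]/[N:5]=[C:6](\C)O`, in which C6 bears its methyl and hydroxyl groups and N5 its one hydrogen. Neither oxygen takes part in a bond change: the hydroxyl group stays on C6 and the carbonyl oxygen stays on C9. At the saddle point the reacting atoms C6, N5, C9 and H6 form a ring of four atoms.

Counted from the minimum at the reactant end of the path: electronic energies, gas phase, geometries from B3LYP-D3(BJ)/def2-SVP throughout. This step's barrier reads 70.6 kcal/mol at B3LYP/def2-SVP and 70.0 kcal/mol at B3LYP-D3(BJ)/def2-SVP, a move by -0.6 kcal/mol. The class's own record, 86 steps computed alike: a median move of -0.3 kcal/mol, eight of ten from -0.7 kcal/mol to +0.2 kcal/mol: this step lies inside that span. The class's median move, -0.3 kcal/mol, is small: what counts on a next step of this class computed alike is the allowance: the barrier at B3LYP/def2-SVP with the median added came within 0.5 kcal/mol of the barrier at B3LYP-D3(BJ)/def2-SVP in eight of ten or more of these steps. For this step the sum is 70.3 kcal/mol and the barrier at B3LYP-D3(BJ)/def2-SVP 70.0 kcal/mol: 0.3 kcal/mol apart, within the allowance; without the median added the miss is 0.6 kcal/mol; this step is one of the 86 steps counted.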